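In the sulfide `CCCC[S:9]CC` the sulfur S9 carries a butyl chain and an ethyl group. In the peracid `C[C:6](=[O:7])[O:3][OH:1]` the hydrogen H1 is bonded to O1, O1 is bonded to O3, and O3 is bonded to C6, the carbon that also bears a methyl group and the double-bonded O7. The step as drawn is `CCCC[S:9]CC.C[C:6](=[O:7])[O:3][OH:1]>>CCCC[S@:9](CC)=[O:1].C[C:6]([OH:7])=[O:3]`. Comparing the two sides, two bonds form, S9-O1 and H1-O7, and two break, O1-H1 and O1-O3. The oxygen O1 ends up on sulfur, and H1 ends up on O7. C6-O7 drops to a single bond, and O3-C6 rises to a double bond.

As drawn, from left to right, this step is an oxidation of a sulfide or thiophene at sulfur by a peracid. The barrier is computed for the neutral sulfide and the neutral peracid in the gas phase, so it gives no rate, and this step alone does not show how a sulfide compares with its sulfoxide.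

The saddle point and the minima on both sides were optimised at B3LYP-D3(BJ)/def2-SVP, and every other level named below is a single point on those geometries. Three questions are open. How high does the saddle point stand at the level of the geometry? What barrier and what reaction energy does each other level give? How far does each barrier lie from the value at the level of the geometry?

The setting, unless another is named: electronic energy, B3LYP-D3(BJ)/def2-SVP, the gas phase, with a barrier measured from the separated molecules. The calculation places the saddle point at a barrier that comes to 3.7 kcal/mol above the separated molecules, in electronic energy at B3LYP-D3(BJ)/def2-SVP in the gas phase. For the overall step it finds a reaction energy that comes to -31.8 kcal/mol between the separate, relaxed molecules of the two sides, in electronic energy at B3LYP-D3(BJ)/def2-SVP in the gas phase.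

The account begins with a change of basis set alone, which leads to B3LYP-D3(BJ)/6-31G(d). The saddle point there has a barrier that comes to 3.6 kcal/mol above the separated molecules, in electronic energy at B3LYP-D3(BJ)/6-31G(d)//B3LYP-D3(BJ)/def2-SVP in the gas phase. The two sides of the step are separated by a reaction energy that comes to -31.8 kcal/mol between the separate, relaxed molecules of the two sides, in electronic energy at B3LYP-D3(BJ)/6-31G(d)//B3LYP-D3(BJ)/def2-SVP in the gas phase. In electronic energy in the gas phase, the change from B3LYP-D3(BJ)/def2-SVP to B3LYP-D3(BJ)/6-31G(d)//B3LYP-D3(BJ)/def2-SVP moves the barrier, counted from the separated molecules, by 0.1 kcal/mol: the two values count as about the same.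

Next stands B3LYP/6-31G(d), on the same basis set. This single point comes out with a barrier that comes to 6.8 kcal/mol above the separated molecules, in electronic energy at B3LYP/6-31G(d)//B3LYP-D3(BJ)/def2-SVP in the gas phase. The overall step carries a reaction energy that comes to -31.6 kcal/mol between the separate, relaxed molecules of the two sides, in electronic energy at B3LYP/6-31G(d)//B3LYP-D3(BJ)/def2-SVP in the gas phase. In electronic energy in the gas phase, the change from B3LYP-D3(BJ)/def2-SVP to B3LYP/6-31G(d)//B3LYP-D3(BJ)/def2-SVP raises the barrier, counted from the separated molecules, by 3.1 kcal/mol.

Another functional enters with PBE0-D3(BJ)/def2-SVP, which returns to the basis set of the optimisation. The calculation now arrives at a barrier that comes to 7.4 kcal/mol above the separated molecules, in electronic energy at PBE0-D3(BJ)/def2-SVP//B3LYP-D3(BJ)/def2-SVP in the gas phase. The overall step stands at a reaction energy that comes to -32.6 kcal/mol between the separate, relaxed molecules of the two sides, in electronic energy at PBE0-D3(BJ)/def2-SVP//B3LYP-D3(BJ)/def2-SVP in the gas phase. In electronic energy in the gas phase, the change from B3LYP-D3(BJ)/def2-SVP to PBE0-D3(BJ)/def2-SVP//B3LYP-D3(BJ)/def2-SVP raises the barrier, counted from the separated molecules, by 3.7 kcal/mol.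

The two remaining levels, M06-2X/def2-TZVP and ωB97X-D/def2-TZVP, share one basis set, which is new to this account. The former assigns the saddle point a barrier that comes to 17.8 kcal/mol above the separated molecules, in electronic energy at M06-2X/def2-TZVP//B3LYP-D3(BJ)/def2-SVP in the gas phase. Its single points give the overall step a reaction energy that comes to -44.1 kcal/mol between the separate, relaxed molecules of the two sides, in electronic energy at M06-2X/def2-TZVP//B3LYP-D3(BJ)/def2-SVP in the gas phase. In electronic energy in the gas phase, the change from B3LYP-D3(BJ)/def2-SVP to M06-2X/def2-TZVP//B3LYP-D3(BJ)/def2-SVP raises the barrier, counted from the separated molecules, by 14.1 kcal/mol. The account closes with the saddle point at a barrier that comes to 14.4 kcal/mol above the separated molecules, in electronic energy at ωB97X-D/def2-TZVP//B3LYP-D3(BJ)/def2-SVP in the gas phase. For the overall step the entry is a reaction energy that comes to -44.7 kcal/mol between the separate, relaxed molecules of the two sides, in electronic energy at ωB97X-D/def2-TZVP//B3LYP-D3(BJ)/def2-SVP in the gas phase. In electronic energy in the gas phase, the change from B3LYP-D3(BJ)/def2-SVP to ωB97X-D/def2-TZVP//B3LYP-D3(BJ)/def2-SVP raises the barrier, counted from the separated molecules, by 10.7 kcal/mol.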